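Start with the groups, and take the molecules in turn. In `CC/[CH:6]=[N+:9](/C)[O-:5]` you find C6 carrying one hydrogen and an ethyl group, joined by a double bond to N9. N9 carries a methyl group and O5; it has the formal positive charge, and O5 has the formal negative charge. In `N#C[C:1](C#N)=[CH2:8]` you find C1 carrying two cyano groups, joined by a double bond to C8, a methylene end with two hydrogens. The whole step as drawn is `CC/[CH:6]=[N+:9](/C)[O-:5].N#C[C:1](C#N)=[CH2:8]>>CC[C@@H:6]1[N:9](C)[O:5][CH2:8][C:1]1(C#N)C#N`. The step drawn here, read from left to right, is a 1,3-dipolar cycloaddition of a nitrone to an alkene.

What does each molecule bring to the step? The molecule with the ethyl group brings a chain of three atoms: C6, N9 and O5. The molecule with the cyano groups brings two atoms: C1 and C8. Which bonds must form? Two of them: C6-C1 joins the carbon with the ethyl group to the carbon with the cyano groups, and O5-C8 joins the oxygen to the methylene end. And the two double bonds? C6-N9 drops to a single bond, and C1-C8 drops to a single bond. What about the formal charges? The drawn product carries none.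

That product, `CC[C@@H:6]1[N:9](C)[O:5][CH2:8][C:1]1(C#N)C#N`, holds a new ring of five atoms, closed by the two new bonds. In this ring C6 bears its hydrogen and ethyl group and is a stereocentre as drawn, C1 bears both cyano groups, N9 bears its methyl group, and C8 bears two hydrogens.

On geometries from B3LYP-D3(BJ)/def2-SVP throughout: electronic energies in the gas phase, with barriers from the complex of the two partners. The barriers here count from the complex to which the two molecules first bind: at M06-2X/def2-TZVP it lies 10.5 kcal/mol below them, and from them the barrier would read -2.1 kcal/mol, a negative number. The barrier of this step: 8.4 kcal/mol at M06-2X/def2-TZVP; 8.6 kcal/mol at ωB97M-V/def2-TZVP; the move, +0.2 kcal/mol. The class's own record, 386 steps computed alike: a median move of -0.7 kcal/mol, eight of ten from -1.1 kcal/mol to -0.1 kcal/mol: this step lies over the upper end of that span. Add the class's median to a barrier at M06-2X/def2-TZVP: in eight of ten or more of these steps the sum lay within 0.6 kcal/mol of the barrier at ωB97M-V/def2-TZVP; on a next step of the class allow for as much. For this step the sum is 7.7 kcal/mol and the barrier at ωB97M-V/def2-TZVP 8.6 kcal/mol: 0.9 kcal/mol apart, outside the allowance; without the median added the miss is 0.2 kcal/mol; this step is itself among the 386 steps counted.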